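`CC[C:1]#[N+:8][O-:3].CC[C:9](C)=[CH2:5]`

Two bonds have to be made: C1-C9 forms and O3-C5 forms. The partners are `CC[C:1]#[N+:8][O-:3]` and `CC[C:9](C)=[CH2:5]`, and the product is `CC[C:1]1=[N:8][O:3][CH2:5][C@:9]1(C)CC`. As drawn, C1-N8 drops to a double bond and C9-C5 drops to a single bond. Nothing in the drawn structures has to break outright. At the saddle point the reacting atoms form a ring of five atoms.

How high is the barrier of this ring closure? That question takes several readings, and each reading has to be named. A convention comes before any value: what follows is electronic energy at ωB97M-V/def2-TZVP on geometries from B3LYP-D3(BJ)/def2-SVP in the gas phase wherever nothing else is named, with each barrier counted from the separated molecules.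

What does that convention give for this saddle point? The calculation finds a barrier in electronic energy above the separated molecules at ωB97M-V/def2-TZVP//B3LYP-D3(BJ)/def2-SVP in the gas phase that comes to 18.0 kcal/mol.

From where is the climb counted? Two molecules that meet can settle into a complex ahead of the saddle point, and that complex is a second starting point. For the same saddle point, the computed result is a barrier in electronic energy above the complex of the two partners at ωB97M-V/def2-TZVP//B3LYP-D3(BJ)/def2-SVP in the gas phase that comes to 22.0 kcal/mol.

How far apart do the two starting points lie at the level of the geometries themselves? There, counted from the complex of the two partners the barrier in electronic energy at B3LYP-D3(BJ)/def2-SVP in the gas phase is 6.0 kcal/mol higher than counted from the separated molecules. The depth of the complex is no sharp number here: in a double-zeta basis close partners borrow each other's basis functions, and that lowers both the complex and the transition state by a few kcal/mol against the separated molecules.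

What do other levels make of the same structures? Set side by side, with the saddle point and the minima on both sides kept as optimised at B3LYP-D3(BJ)/def2-SVP, the barrier in electronic energy above the separated molecules in the gas phase comes to 13.2 kcal/mol at B3LYP-D3(BJ)/def2-SVP, 15.9 kcal/mol at B3LYP-D3(BJ)/def2-TZVP, 16.8 kcal/mol at M06-2X/6-31G(d), 19.8 kcal/mol at ωB97X-D/def2-TZVP and 18.0 kcal/mol at ωB97M-V/def2-TZVP.

How does each of them stand against the geometry's own level? For the change of basis alone, in electronic energy in the gas phase, the change from B3LYP-D3(BJ)/def2-SVP to B3LYP-D3(BJ)/def2-TZVP//B3LYP-D3(BJ)/def2-SVP raises the barrier, counted from the separated molecules, by 2.7 kcal/mol. For another functional, in electronic energy in the gas phase, the change from B3LYP-D3(BJ)/def2-SVP to M06-2X/6-31G(d)//B3LYP-D3(BJ)/def2-SVP raises the barrier, counted from the separated molecules, by 3.6 kcal/mol. For a further one, in electronic energy in the gas phase, the change from B3LYP-D3(BJ)/def2-SVP to ωB97X-D/def2-TZVP//B3LYP-D3(BJ)/def2-SVP raises the barrier, counted from the separated molecules, by 6.6 kcal/mol.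

What does a surrounding medium do to the barrier? With acetonitrile in one continuum model, going from the gas phase to a conductor-like polarizable continuum model of acetonitrile at B3LYP-D3(BJ)/def2-SVP, in electronic energy, raises the barrier, counted from the separated molecules, by 1.6 kcal/mol. With the second model of that solvent, going from the gas phase to the SMD (solvation model based on density) continuum model of acetonitrile at B3LYP-D3(BJ)/def2-SVP, in electronic energy, raises the barrier, counted from the separated molecules, by 1.9 kcal/mol.

And toluene? In the first of its models, going from the gas phase to a conductor-like polarizable continuum model of toluene at B3LYP-D3(BJ)/def2-SVP, in electronic energy, moves the barrier, counted from the separated molecules, by 0.9 kcal/mol, which counts as about the same. In the other, going from the gas phase to the SMD (solvation model based on density) continuum model of toluene at B3LYP-D3(BJ)/def2-SVP, in electronic energy, raises the barrier, counted from the separated molecules, by 1.9 kcal/mol.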